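Start with what sits on the reacting atoms. The sulfine `C[C:8](C)=[S+:6][O-:7]` has a central sulfur, S6, that carries the oxygen O7 on one side and the carbon C8 on the other, and C8 bears two methyl groups. The alkyne `Fc1c(F)c(F)c([C:4]#[CH:1])c(F)c1F` has two very different ends: C1 carries only a hydrogen, while C4 carries the pentafluorophenyl ring. The three sulfine atoms and the two alkyne carbons close a five-membered ring. The drawn double bond C8-S6 drops to a single bond, and the triple bond C4-C1 drops to a double bond.

The alkyne can line up in two ways. One way, the substituted carbon at carbon path, forms C8-C4 and O7-C1 and gives `C[C:8]1(C)[S:6][O:7][CH:1]=[C:4]1c1c(F)c(F)c(F)c(F)c1F`, with the ring-bearing carbon bonded to the carbon that holds the two methyl groups. The other way, the substituted carbon at oxygen path, forms C8-C1 and O7-C4 and gives `C[C:8]1(C)[S:6][O:7][C:4](c2c(F)c(F)c(F)c(F)c2F)=[CH:1]1`, with the ring-bearing carbon bonded to oxygen.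

The forecaster reasoned that C8 with its two methyl groups and C4 with its wide ring should sit badly against each other. The forecaster thought that the ring would rest more comfortably beside the small oxygen end. The forecaster argued that C8 should be the nucleophilic end of the sulfine and that oxygen should be the harder end. The forecaster reasoned that the five fluorines should make the alkyne an acceptor with its larger orbital lobe on C1. The forecaster judged that C8 and C1 would be the better match, with oxygen then closing onto C4. The forecaster expected that the substituted carbon at oxygen path would have the lower barrier.

Unless something else is named, an energy here is an electronic energy at ωB97M-V/def2-TZVP on geometries from B3LYP-D3(BJ)/def2-SVP in the gas phase, and a barrier is counted from the separated molecules. The blind forecast that the substituted carbon at oxygen path would have the lower barrier does not hold: the barrier in electronic energy above the separated molecules at ωB97M-V/def2-TZVP//B3LYP-D3(BJ)/def2-SVP in the gas phase on the substituted carbon at oxygen path, 22.1 kcal/mol, and that on the substituted carbon at carbon path, 21.9 kcal/mol, are about the same.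

Now the transition states themselves, where the reacting atoms form a ring of five atoms on both paths. To follow the new bonds, bond orders are Wiberg bond orders in the IAO basis, at B3LYP-D3(BJ)/def2-SVP. Take the path that joins C8 to C4. C8-C4 has made 24% of its change in bond order at the transition state of the substituted carbon at carbon path, and O7-C1 has made 39% of its change in bond order. Now the path that joins C8 to C1. C8-C1 has made 44% of its change in bond order at the transition state of the substituted carbon at oxygen path, and O7-C4 has made 18% of its change in bond order. At the transition state of the substituted carbon at oxygen path, C8-C1 is further along than O7-C4.

Back to the gap between the two barriers. In the calculation, the barrier in electronic energy above the separated molecules at ωB97M-V/def2-TZVP//B3LYP-D3(BJ)/def2-SVP in the gas phase of the substituted carbon at carbon path and that of the substituted carbon at oxygen path lie 0.2 kcal/mol apart, which counts as about the same. For anyone planning on one of the two ring isomers, the substituted carbon at carbon path and the substituted carbon at oxygen path lie too close to name a winner.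

What, then, sets the two saddle points apart? How far have the new bonds come overall? The mean share of their change in bond order that the two forming bonds have made at the transition state of the substituted carbon at oxygen path, 31%, and that at the transition state of the substituted carbon at carbon path, 31%, are about the same. The transition state is early in both paths. How evenly do the two new bonds form on each path? The calculation expresses this as a synchronicity, and the synchronicity at the transition state of the substituted carbon at oxygen path, 0.58, is smaller than that at the transition state of the substituted carbon at carbon path, 0.76.

Turning to the products, which carry the aryl ring in different places, the reaction energy in electronic energy between the separate, relaxed molecules of the two sides at ωB97M-V/def2-TZVP//B3LYP-D3(BJ)/def2-SVP in the gas phase on the substituted carbon at carbon path, -48.3 kcal/mol, is lower than that on the substituted carbon at oxygen path, -47.2 kcal/mol. One more pair of barriers remains to be read, and the barrier in electronic energy above the separated molecules at B3LYP-D3(BJ)/def2-SVP in the gas phase on the substituted carbon at oxygen path, 11.1 kcal/mol, and that on the substituted carbon at carbon path, 10.5 kcal/mol, are about the same.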